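`c1cc(-[c:8]2[cH:3]cc[c:6]([O:10][CH2:7][CH:4]=[CH2:2])[cH:5]2)ccn1`

Study notes: one saddle point, several levels. The ether oxygen O10 sits on C6 of a benzene ring and carries the allyl chain through C7, with C4 and the terminal C2 forming the alkene end. C5, a ring carbon with one hydrogen, stands next to C6. The other neighbour of C5 is C8, which bears a pyridine ring joined through the carbon opposite its nitrogen. So C5 sits between the two substituted ring carbons.

The step as drawn: `c1cc(-[c:8]2[cH:3]cc[c:6]([O:10][CH2:7][CH:4]=[CH2:2])[cH:5]2)ccn1>>C1=C[CH:3]=[C:8](c2ccncc2)[C@H:5]([CH2:2][CH:4]=[CH2:7])[C:6]1=[O:10]`. As drawn, from left to right, this step is a Claisen-type [3,3]-sigmatropic rearrangement of an allyl vinyl or allyl aryl ether, sulfide or amine.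

Reading the two sides against each other, C5-C2 forms and O10-C7 breaks. C6-O10 rises to a double bond, C7-C4 gains double-bond character and C4-C2 drops to a single bond. In the ring, C5-C6 and C8-C5 each drop to a single bond, and C3-C8 rises to a double bond. In the product, C5 holds its hydrogen and the allyl chain, now attached through C2.

The saddle point and the minima on both sides were optimised at B3LYP-D3(BJ)/def2-SVP, and every other level here is a single point on those geometries. The optimised saddle point has six of the eight labelled atoms in a ring, a boat, with a changing bond outside it.

How high is this saddle point? What does each other level give for the same structures, and how large is each shift? Here the level is B3LYP-D3(BJ)/def2-SVP in the gas phase, energies are told in electronic energy and a barrier is measured from the reactant at its lowest located minimum, save where something else is named.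

The geometry's own level gives a 37.2 kcal/mol barrier above the reactant at its lowest located minimum, in electronic energy at B3LYP-D3(BJ)/def2-SVP in the gas phase. For the product, the calculation has a 9.5 kcal/mol reaction energy between the reactant and the product, each at its lowest located minimum, in electronic energy at B3LYP-D3(BJ)/def2-SVP in the gas phase.

Now the same functional with another basis set. This single point gives a 35.7 kcal/mol barrier above the reactant at its lowest located minimum, in electronic energy at B3LYP-D3(BJ)/6-31G(d)//B3LYP-D3(BJ)/def2-SVP in the gas phase. The product end comes with an 8.5 kcal/mol reaction energy between the reactant and the product, each at its lowest located minimum, in electronic energy at B3LYP-D3(BJ)/6-31G(d)//B3LYP-D3(BJ)/def2-SVP in the gas phase. Set against B3LYP-D3(BJ)/def2-SVP, B3LYP-D3(BJ)/6-31G(d)//B3LYP-D3(BJ)/def2-SVP lowers the barrier, counted from the reactant at its lowest located minimum, by 1.5 kcal/mol; both barriers are in electronic energy in the gas phase.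

Back on the geometry's basis set comes the next single point. The saddle point carries a 41.0 kcal/mol barrier above the reactant at its lowest located minimum, in electronic energy at B3LYP/def2-SVP//B3LYP-D3(BJ)/def2-SVP in the gas phase. For the product, the entry is a 13.0 kcal/mol reaction energy between the reactant and the product, each at its lowest located minimum, in electronic energy at B3LYP/def2-SVP//B3LYP-D3(BJ)/def2-SVP in the gas phase. Set against B3LYP-D3(BJ)/def2-SVP, B3LYP/def2-SVP//B3LYP-D3(BJ)/def2-SVP raises the barrier, counted from the reactant at its lowest located minimum, by 3.8 kcal/mol; both barriers are in electronic energy in the gas phase.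

Still on that basis set, one more single point comes next. Here the calculation has a 41.1 kcal/mol barrier above the reactant at its lowest located minimum, in electronic energy at PBE0-D3(BJ)/def2-SVP//B3LYP-D3(BJ)/def2-SVP in the gas phase. The product end comes with a 9.5 kcal/mol reaction energy between the reactant and the product, each at its lowest located minimum, in electronic energy at PBE0-D3(BJ)/def2-SVP//B3LYP-D3(BJ)/def2-SVP in the gas phase. Set against B3LYP-D3(BJ)/def2-SVP, PBE0-D3(BJ)/def2-SVP//B3LYP-D3(BJ)/def2-SVP raises the barrier, counted from the reactant at its lowest located minimum, by 3.9 kcal/mol; both barriers are in electronic energy in the gas phase.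

Two levels remain, each with a functional and a basis set of its own. The first, ωB97X-D/6-311+G(d,p), gives a 42.4 kcal/mol barrier above the reactant at its lowest located minimum, in electronic energy at ωB97X-D/6-311+G(d,p)//B3LYP-D3(BJ)/def2-SVP in the gas phase. Its product entry is a 6.1 kcal/mol reaction energy between the reactant and the product, each at its lowest located minimum, in electronic energy at ωB97X-D/6-311+G(d,p)//B3LYP-D3(BJ)/def2-SVP in the gas phase. Set against B3LYP-D3(BJ)/def2-SVP, ωB97X-D/6-311+G(d,p)//B3LYP-D3(BJ)/def2-SVP raises the barrier, counted from the reactant at its lowest located minimum, by 5.2 kcal/mol; both barriers are in electronic energy in the gas phase.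

The second, M06-2X/def2-TZVP, gives a 46.2 kcal/mol barrier above the reactant at its lowest located minimum, in electronic energy at M06-2X/def2-TZVP//B3LYP-D3(BJ)/def2-SVP in the gas phase. Its product entry is a 12.1 kcal/mol reaction energy between the reactant and the product, each at its lowest located minimum, in electronic energy at M06-2X/def2-TZVP//B3LYP-D3(BJ)/def2-SVP in the gas phase. Set against B3LYP-D3(BJ)/def2-SVP, M06-2X/def2-TZVP//B3LYP-D3(BJ)/def2-SVP raises the barrier, counted from the reactant at its lowest located minimum, by 9.0 kcal/mol; both barriers are in electronic energy in the gas phase.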